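One bond has to be made and one has to be broken in `Fc1cc(F)cc(/[CH:8]=[CH:1]/[CH2:5][N:3]=[N+:9]=[N-:2])c1>>Fc1cc(F)cc([C@@H:8]([N:2]=[N+:9]=[N-:3])[CH:1]=[CH2:5])c1`: N2-C8 forms and N3-C5 breaks. In the reactant, N2 is the outer nitrogen of the azide chain, and C8 is the alkene carbon that bears the aryl ring with its two fluorine atoms. N3 is the nitrogen held by the methylene carbon C5.

What becomes of the three carbons between the two ends of this change? C1-C8 drops to a single bond and C5-C1 rises to a double bond, so the double bond of the chain now stands at its other end. C5 becomes the methylene end of a vinyl group, and C8 a stereocentre carrying hydrogen, the aryl ring, the azide and C1. The three nitrogen atoms stay linked in the same sequence, N2 to N9 to N3, and the chain is now attached by its other end.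

The step drawn here, read from left to right, is a [3,3]-sigmatropic shift of an allylic azide (Winstein rearrangement).

Where do the energies of this shift come from? The saddle point and the minima on both sides were optimised at B3LYP-D3(BJ)/def2-SVP in the gas phase. Two further levels, B3LYP/def2-SVP and B3LYP-D3(BJ)/6-31G(d), enter as single points on those geometries. One keeps the basis set and leaves out the dispersion term; the other keeps the dispersion term and takes another basis set. How high is the barrier at the level of the optimisation? How far does the number differ at each of the other two? What follows is electronic energy at B3LYP-D3(BJ)/def2-SVP in the gas phase wherever nothing else is named, with each barrier counted from the reactant at its lowest located minimum.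

Now the shifts, in that order. With the basis set kept, going from B3LYP-D3(BJ)/def2-SVP to B3LYP/def2-SVP//B3LYP-D3(BJ)/def2-SVP, in electronic energy in the gas phase, raises the barrier, counted from the reactant at its lowest located minimum, by 2.8 kcal/mol. With the dispersion term kept, going from B3LYP-D3(BJ)/def2-SVP to B3LYP-D3(BJ)/6-31G(d)//B3LYP-D3(BJ)/def2-SVP, in electronic energy in the gas phase, lowers the barrier, counted from the reactant at its lowest located minimum, by 2.8 kcal/mol.

What are the barriers themselves? The optimised structures give a barrier of 25.8 kcal/mol in electronic energy above the reactant at its lowest located minimum at B3LYP-D3(BJ)/def2-SVP in the gas phase. On those geometries, leaving out the dispersion term gives a barrier of 28.6 kcal/mol in electronic energy above the reactant at its lowest located minimum at B3LYP/def2-SVP//B3LYP-D3(BJ)/def2-SVP in the gas phase. On the same geometries, the other basis set gives a barrier of 23.0 kcal/mol in electronic energy above the reactant at its lowest located minimum at B3LYP-D3(BJ)/6-31G(d)//B3LYP-D3(BJ)/def2-SVP in the gas phase.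

What separates the two ends of the path, the azide on C5 and the azide on C8? The optimised structures carry a 4.2 kcal/mol reaction energy in electronic energy between the separate, relaxed molecules of the two sides at B3LYP-D3(BJ)/def2-SVP in the gas phase. On those geometries, leaving out the dispersion term gives a 5.6 kcal/mol reaction energy in electronic energy between the separate, relaxed molecules of the two sides at B3LYP/def2-SVP//B3LYP-D3(BJ)/def2-SVP in the gas phase. On the same geometries, the other basis set gives a 4.7 kcal/mol reaction energy in electronic energy between the separate, relaxed molecules of the two sides at B3LYP-D3(BJ)/6-31G(d)//B3LYP-D3(BJ)/def2-SVP in the gas phase.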